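`C/[CH:2]=[CH:8]\N.[H]/N=[C:3](\C)[OH:4]`

How far, and which way, is the barrier of a step like this one corrected, and what margin do I keep on a further step?

Let us begin with the ring of four atoms in which the bonds change at the saddle point, C3, O4, C2 and C8, and with the reaction that holds it: `C/[CH:2]=[CH:8]\N.[H]/N=[C:3](\C)[OH:4]>>[H]/N=[C:3](\C)[C@@H:8](N)[C@@H:2](C)[OH:4]`. The steps of one class all share one pattern of changing bonds between the same elements; in this step a carbon-carbon bond forms, a carbon-oxygen bond forms, a carbon-oxygen bond breaks and a carbon-carbon double bond becomes a single bond; the members are steps that start from two molecules, taken from a public data set and computed anew. For the class it counts which bonds change and which of them share an atom, nothing else in the molecules; no member has more than 10 non-hydrogen atoms.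

Take the molecules one at a time. One of them, `C/[CH:2]=[CH:8]\N`, is a three-carbon alkene with its double bond between C2 and C8; C2 carries a methyl group and a hydrogen, C8 an amino group and a hydrogen. The other, `[H]/N=[C:3](\C)[OH:4]`, has a carbon C3 that carries a methyl group, a hydroxyl oxygen O4 and a double bond to a nitrogen bearing one hydrogen. Neither molecule carries a formal charge. C3-O4 breaks. C3-C8 forms and joins the two molecules through carbon. O4-C2 forms and places the oxygen, with its hydrogen, on the other alkene carbon. C8-C2 drops to a single bond. In the product a new chain runs from C3 through C8 to C2: C8 bears the amino group, a hydrogen and C3, and C2 bears the hydroxyl group, the methyl group and a hydrogen. As drawn, C8 and C2 are both stereocentres.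

The two barriers are taken from the separated molecules; one level serves throughout, B3LYP-D3(BJ)/def2-SVP, for geometries and harmonic frequencies too; free energies are for ideal gases at 1 atm each, 298.15 K; in this class two molecules meet at the saddle point. From electronic to Gibbs free energy a barrier adds three changes: zero-point energy, thermal enthalpy, and entropy times minus the temperature. For this step the calculation gives 59.5 kcal/mol in electronic energy and 73.2 kcal/mol in free energy: its correction is +13.7 kcal/mol. At the saddle point the two partners travel and tumble as one body; the free motion that is lost shows in the entropy term, +14.5 kcal/mol by itself. Counted over 170 of the class's steps, the correction has a median of +12.6 kcal/mol; the middle four fifths reach from +9.8 kcal/mol to +14.2 kcal/mol; the step told here lies inside that range. With 12.6 kcal/mol added, the electronic barrier met the barrier in free energy within 2.8 kcal/mol in at least four of five counted steps; the same serves for a further step of the class. The rule's answer for this step is 72.1 kcal/mol, the calculated barrier 73.2 kcal/mol; they part by 1.1 kcal/mol: inside the margin.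

How often such an estimate holds was counted on some computed cases of the class; for further cases it may hold less often.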